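What does the step `c1coc([C@H:2]2[C@H:5]3[CH:9]=[CH:7][C@H:3]([CH:1]=[CH:4]3)[CH2:11]2)c1>>[cH:7]1[cH:9][cH:5][cH:4][cH:1][cH:3]1.c1coc([CH:2]=[CH2:11])c1` do to its labelled atoms, and what barrier does it carry? A furan ring, joined through its carbon next to the ring oxygen, sits on C2, which also carries one hydrogen. Next to C2 stands C11, a methylene carbon with two hydrogens and no other group. The step drawn here, read from left to right, is a retro-Diels-Alder loss of an alkene from a bicyclooctadiene to an arene.

C5 and C3 are the bridgeheads of the reactant, each bearing one hydrogen, and three bridges of two carbons each link them. One bridge is the double bond C9-C7, with C9 on C5 and C7 on C3. Another is the double bond C1-C4, with C4 on C5 and C1 on C3. The third is the saturated bridge C11-C2, with C2 on C5 and C11 on C3, and it holds the furan ring. The two unsaturated bridges and the bridgeheads make up a six-membered ring with two double bonds.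

Two bonds break: C5-C2 and C3-C11. Each joins a bridgehead to the saturated bridge. C11-C2 rises to a double bond. In the six-membered ring, C5-C9, C5-C4, C7-C3 and C3-C1 gain double-bond character, while C9-C7 and C1-C4 become ring bonds of the arene. The products are benzene, `c1ccccc1`, whose six ring carbons each bear one hydrogen, and `[CH2:11]=[CH:2]c1ccco1`, in which the furan ring stands on C2, the inner end of the new double bond, and C11 is its methylene end.

On geometries from B3LYP-D3(BJ)/def2-SVP throughout: electronic energies in the gas phase, with barriers from the reactant at its lowest located minimum. 23.9 kcal/mol at B3LYP/def2-SVP, 23.1 kcal/mol at B3LYP-D3(BJ)/def2-SVP: this step's barrier moves by -0.8 kcal/mol between the two. The 78 steps of its class computed alike show -1.0 kcal/mol in the median for that change, eight of ten between -1.5 kcal/mol and -0.8 kcal/mol: this step lies at the upper edge of that span. In eight of ten or more of these steps the class's median, added to the barrier at B3LYP/def2-SVP, gave the barrier at B3LYP-D3(BJ)/def2-SVP to within 0.5 kcal/mol: on a next step of the class computed alike allow for that much. This step's own sum, 22.9 kcal/mol, misses its barrier at B3LYP-D3(BJ)/def2-SVP by 0.2 kcal/mol: within the allowance. With the geometries unchanged, a better level, ωB97M-V/def2-TZVP, gives this step a barrier of 32.4 kcal/mol.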